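The step under discussion is drawn as `CC(=O)[N-:1]/[N+:2](C)=[N:6]/C.FC(F)[C:3]#[CH:5]>>CC(=O)[N:1]1[N:2](C)[N:6](C)[CH:5]=[C:3]1C(F)F`, and its left side already places a substituent on or beside each reacting atom. In `C/[N:6]=[N+:2](\C)[N-:1]C(C)=O` three nitrogens form an open chain: N1 bears an acetyl group and a formal negative charge, N2 in the middle bears a methyl group and a formal positive charge, and N6 at the other end bears a second methyl group and is joined to N2 by a double bond. In `[CH:5]#[C:3]C(F)F` the two carbons of the triple bond differ: C3 carries the difluoromethyl group, while C5 carries a hydrogen. Each end of the nitrogen chain has its own substituent, as does each carbon of the triple bond, and the product shows how the ends are paired. In `CC(=O)[N:1]1[C:3](C(F)F)=[CH:5][N:6](C)[N:2]1C` N6 is bonded to C5 and N1 to C3; the nitrogen with the acetyl group stands next to the carbon with the difluoromethyl group, and the methylated N6 stands next to the carbon with the hydrogen. The two new bonds, N6-C5 and N1-C3, close a ring of five atoms: N1, N2, N6, C5 and C3. N2 takes part in neither new bond, and it keeps its methyl group, but N6-N2 drops to a single bond. C5-C3, a triple bond on the left, is a double bond on the right, and that double bond lies inside the ring. All three nitrogens are neutral as drawn in the product. The acetyl group stays on N1, and the difluoromethyl group stays on C3, with both of its fluorines in place. What the drawings leave open is the height of the barrier for this one step.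

Each number in a solvent rests on single points at the gas-phase geometries, in electronic energy at B3LYP-D3(BJ)/def2-SVP, and is set against the gas phase; the barrier is counted from the complex of the two partners; up to 0.5 kcal/mol counts as about the same. The calculation gives a barrier of 15.3 kcal/mol in the gas phase for this ring closure. With the conductor-like model, acetonitrile raises the barrier by 0.3 kcal/mol; toluene raises it by 0.2 kcal/mol: both count as about the same as in the gas phase. With SMD, acetonitrile lowers the barrier by 0.5 kcal/mol; toluene lowers it by 0.3 kcal/mol: both count as about the same as in the gas phase. For acetonitrile SMD leaves the barrier 0.8 kcal/mol below the conductor-like model's, the larger of the two gaps between the models. The charges are IAO charges. The labelled atoms are, as drawn, the three chain nitrogens N1, N2 and N6 and the two alkyne carbons C3 and C5; N6-C5 and N1-C3 form at them, N6-N2 drops to a single bond, and C5-C3 passes from a triple to a double bond. At the transition state the labelled atoms bear 0.22 e less charge, signs aside, than at the reactant end of the path. In every 100 steps computed alike whose labelled atoms bear over 0.10 e less charge, signs aside, at the transition state, acetonitrile in the conductor-like model lowers the barrier in 31, raises it in 33 and leaves it about the same in 36: this step belongs to the 36 with about the same barrier; in SMD acetonitrile leaves this step's barrier about the same.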